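`C1Cc2c(CN1c1cc(-c3nc4ccccc4n3C)ccc1)c[c:2]([s:1]2)[C:7]([NH:5][c:3]1ccccc1F)=[O:6]`

I start with the rings. A benzimidazole, with a methyl on a ring nitrogen, carries a benzene ring at the carbon between its nitrogens. That benzene ring holds, at a meta position, the nitrogen of a ring fused to a thiophene. The thiophene carbon C2, bonded to sulfur S1, carries the amide carbon C7, and C7 carries O6. N5 holds H5 and C3, and C3 belongs to a benzene ring with an ortho fluorine. Here it is: `C1Cc2c(CN1c1cc(-c3nc4ccccc4n3C)ccc1)c[c:2]([s:1]2)[C:7]([NH:5][c:3]1ccccc1F)=[O:6]`. I look at C7-N5, the moving part. No bond forms or breaks: this is a rotation about the carbon-nitrogen bond of an N-aryl amide. H5 and C3 trade places: H5 is on the side of O6 before the turn, C3 after the turn. A neural network potential named OrbMol v2 provided both energies and geometries.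

A forecaster reasoned from the drawing, the type of step and a note on the start, with no number in hand. The forecaster took the start for the disfavoured cis-type amide, with the fluorophenyl ring across from the oxygen and next to the thiophene, and judged that the motion ran downhill. That crowding forced the ring out of the amide plane and cost it conjugation with the nitrogen lone pair, while the carbonyl and nitrogen-hydrogen dipoles aligned poorly. At the end the ring could lie nearly flat, with an ortho hydrogen touching O6, the fluorine near H5 and, the forecaster mistakenly thought, the dipoles opposed (in a trans amide the carbonyl and nitrogen-hydrogen dipoles are roughly parallel), and this pointed to a larger gain than for a plain anilide. The forecaster traced the barrier to breaking an amide resonance already weakened by the electron-poor ring and the thiophene, counted it from the stable form, and then took off the strain of the start. At the saddle the lone pair on N5 stood perpendicular to the carbonyl system, so C7-N5 was taken to approach a single bond, kept slightly short by partial conjugation with the aryl ring.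

Now the calculation. Gas-phase electronic energy is meant, measured from the first minimum, if nothing else is said. I get a barrier of 7.9 kcal/mol in electronic energy. The path started from one starting conformer. Next I read a free energy barrier of 8.1 kcal/mol at 298 K and one atmosphere (low modes treated after Grimme) and 12.6 kcal/mol in electronic energy for the reverse step. For the barrier in electronic energy the guess came to 10.3 kcal/mol, 2.4 kcal/mol too high. The end lies 4.7 kcal/mol below the start in electronic energy. In free energy at 298 K, end minus start is -4.3 kcal/mol. For end minus start in electronic energy the guess came to -6.0 kcal/mol, 1.3 kcal/mol too low. OrbMol v2 aims to copy ωB97M-V/def2-TZVPD.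

Now the geometry. C7-N5 is 1.38 Å before the turn, 1.45 Å at the transition state and 1.37 Å after the turn. On the axis at the transition state the forecaster offered 1.43 Å, which is 0.02 Å too short. C7-O6 reads 1.20 Å at the saddle point, against 1.21 Å before the turn and 1.21 Å after the turn. The total of the bond angles around N5 is 358° before the turn, about 340° in the transition state and 359° after the turn. I follow the torsions. The torsion O6-C7-N5-H5 moves from about 10° through 68° at the saddle point to about 170°. The torsion O6-C7-N5-C3 reads -62° at the saddle point, against about -155° before the turn and about 0° after the turn. At the saddle point both groups on N5 lean toward O6, one on each face of the carbonyl plane. Neighbours join in. N5-C3 turns as well on the way. The group joined through C2-C7 turns as well. The tilt about C2-C7, counted from flat, is about 30° before the turn, about 0° in the transition structure and about 20° after the turn. Only one of the two paths over the top was computed.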